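`[Pd+:4]<-1<-2(<-[CH2:5]=[CH2:3]1)(<-[P:1](c1ccccc1)(CCC[P:2]2(c1ccccc1)c1ccccc1)c1ccccc1)[c:6]1cncc(c1)OC(c1c2c(ccc1)[nH]cn2)=O`

Next to Pd4 sit the pyridine carbon C6, the alkene carbons C5 and C3, and the phosphorus atoms P1 and P2. Phenyl rings sit on both phosphorus atoms, and a chain of methylene groups runs from P1 to P2. The pyridine ring carries an ester oxygen, and the ester carbonyl leads on to a benzimidazole. Here is the step: `[Pd+:4]<-1<-2(<-[CH2:5]=[CH2:3]1)(<-[P:1](c1ccccc1)(CCC[P:2]2(c1ccccc1)c1ccccc1)c1ccccc1)[c:6]1cncc(c1)OC(c1c2c(ccc1)[nH]cn2)=O>>[Pd+:4]<-1<-2(<-[P:1](c3ccccc3)(c3ccccc3)CCC[P:2]2(c2ccccc2)c2ccccc2)[CH2:5][CH2:3][c:6]12cncc(OC(=O)c1c3nc[nH]c3ccc1)c2`. What happens here is the shift of an aryl carbon from cationic palladium to a bound alkene. In the drawing C6-C3 forms while Pd4-C3 breaks and Pd4-C6 loosens; C5-C3 drops from a double to a single bond, and Pd4-C5 goes from a dative to a single bond. OrbMol v2 (a neural network potential) provided both geometries and energies. At the start Pd4 carries bis(diphenylphosphino)propane. At the start C6 stands across Pd4 from P2, at the end C5 from P1, and no rearranged form was examined. The alkene starts in the plane of the other ligands, so no turn from an upright form is in the barrier. At the end C6 still fills a site on Pd4, and the drawing gives this looser hold as an arrow. The whole holds a single positive charge in all, and the counterion was left out.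

The forecaster had the drawing, the kind of step, the method and a note on the starting form, but no number. The forecaster reasoned that the cationic metal held the alkene weakly and left it electrophilic, ready to accept the aryl group, and that C6 and the alkene already sat in the correct arrangement for migration. The phenyl groups and wide bite angle of the chelate seemed to crowd the plane and push the aryl group towards the alkene, which pulled the barrier down a little. Against that, it judged that the electron-poor pyridine ring and its ester oxygen made the aryl group a somewhat poorer migrant and pushed the barrier up a little. The forecaster reasoned that the ester and benzimidazole portion lay remote from the metal, and it allowed that portion only a minor role, mainly through contact with the phenyl groups. For the energy of reaction, the forecaster set the gain of a carbon-carbon sigma bond in place of a metal-bound pi bond against a vacant site only partly refilled by the ipso carbon. The saddle point was pictured as early to middle, with the forming bond well advanced and the aryl group still firmly on the metal.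

The calculation gave the following. OrbMol v2 approximates ωB97M-V/def2-TZVPD; a small network trained at this level on similar steps corrected its electronic energies. Energies come first for this step. Energies are gas-phase electronic energy, counted from the starting minimum. The step needs a climb of 8.7 kcal/mol to the saddle point. One initial conformer stands behind the barrier. The end lies 19.5 kcal/mol below the start, and the profile gives an activation barrier of 28.2 kcal/mol for the way back. The guess for the barrier, 16.0 kcal/mol, proved 7.3 kcal/mol too high, and the guess of -13.0 kcal/mol for end minus start lay 6.5 kcal/mol too high.

Now the atoms around Pd4, where your eye belongs in a step like this one. C6-C3 is 2.03 Å at the top, against 2.66 Å at the outset and 1.52 Å at the finish. For C6-C3 at the transition state the guess came to 2.02 Å, 0.01 Å too short. Pd4-C6 runs from 2.06 Å at the outset to 2.13 Å at the top. For Pd4-C6 at the transition state the guess, 2.13 Å, equals what was computed. Pd4-C3 runs from 2.34 Å through 2.31 Å at the top to 2.71 Å, and C5-C3 is 1.36 Å at the outset, 1.42 Å at the top and 1.52 Å at the finish. Pd4-C5 is 2.11 Å at the top and 2.06 Å at the finish. Pd4-P2 goes from 2.37 Å through 2.29 Å at the top to 2.24 Å, and Pd4-P1 goes from 2.29 Å at the outset to 2.33 Å at the top and to 2.40 Å at the finish. At the outset the angle C6-Pd4-C5 is 108°, at the top 91°.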